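`C#C[C:8]#[C:3][C@H:5]1C[O:1]1`

On the drawing, an ethynyl group sits on C8, a triple bond joins C8 to C3, and C3 is tied directly to C5, a carbon of an epoxide: `C#C[C:8]#[C:3][C@H:5]1C[O:1]1>>C#C[C:8]1=[C:3]=[CH:5]C[O:1]1`. The bonds that change in this step: a carbon-oxygen bond forms, a carbon-oxygen bond breaks, a carbon-carbon single bond becomes a double bond and a carbon-carbon triple bond becomes a double bond; the members of its class, steps that start from one molecule, drawn from two public data sets and recomputed here, share this pattern. In the steps of one class the same bonds change and the same ones share an atom; the members have at most 8 non-hydrogen atoms.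

The reactant is a diyne with an epoxide at one end. The epoxide ring holds three atoms: O1, C5 and a methylene carbon. C5 is a stereocentre as drawn and carries one hydrogen. C3 carries no hydrogen and no group of its own, and its two neighbours are C8 and C5. C8 also has no hydrogen, and its neighbours are C3 and the ethynyl group.

In this step O1 swaps carbons: C5-O1 breaks and C8-O1 forms. C8-C3 drops to a double bond, and C3-C5 rises to a double bond. At the saddle point the reacting atoms O1, C5, C3 and C8 form a ring of four atoms.

The product has a new five-membered ring made of O1, C8, C3, C5 and the methylene carbon, with an allene running through C8, C3 and C5 inside that ring. C8 now bears O1 and the ethynyl group.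

Barriers from the minimum at the reactant end of the path, in electronic energy, in the gas phase, on geometries optimised at B3LYP-D3(BJ)/def2-SVP. From B3LYP-D3(BJ)/def2-SVP to ωB97M-V/def2-TZVP this step's barrier goes from 67.3 kcal/mol to 69.6 kcal/mol: by +2.3 kcal/mol. Its class, 34 steps computed alike, has a median of +0.1 kcal/mol for that change, with eight of ten from -0.8 kcal/mol to +3.0 kcal/mol: this step lies inside that span. A small median move, +0.1 kcal/mol: the allowance is what to mind; the barrier at ωB97M-V/def2-TZVP of a next step computed alike is estimated by its barrier at B3LYP-D3(BJ)/def2-SVP with the class's median added, give or take 2.9 kcal/mol: in the class itself that held for eight of ten or more of the steps. With nothing added this step's barriers at B3LYP-D3(BJ)/def2-SVP and at ωB97M-V/def2-TZVP lie 2.3 kcal/mol apart; adding the median gives 67.4 kcal/mol and leaves 2.2 kcal/mol: within the allowance. The 34 steps counted include this step.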